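In `CC(C)(C)CC[S@H+:7][SiH2-:3]>>CC(C)(C)CC[S:7][SiH3:3]`, S7 carries three partners on the left: H7, Si3 and a two-carbon chain that ends in a tert-butyl group. The step drawn here, read from left to right, is a shift of a hydrogen from sulfur to silicon in the Lewis adduct of a silylene with a single thiol molecule, the second half of the insertion into the S-H bond, computed in the gas phase. The reactant is drawn as a charge-separated species: S7 bears a formal positive charge and Si3 a formal negative charge. Besides S7, Si3 holds two hydrogens, which carry no labels. In the step, the Si3-H7 bond forms and the S7-H7 bond breaks, with H7 passing from S7 to Si3. The product is a neutral silyl sulfide: S7 has two partners, the chain and Si3, and Si3 has three hydrogens, the former H7 among them, with no formal charge on either atom. The geometries are those optimised in the gas phase, and a solvent model enters by single-point energies on them; the zero of every barrier is the reactant at its lowest located minimum; the level is B3LYP-D3(BJ)/def2-SVP throughout, and the kind of energy is electronic. This step's barrier stands at 15.8 kcal/mol in the gas phase and at 18.2 kcal/mol in a conductor-like polarizable continuum model of toluene, a shift of +2.4 kcal/mol with the change of medium. Looking at all 141 counted steps of this class, eight of ten shifts lie from +1.5 kcal/mol to +2.4 kcal/mol, around a median of +2.0 kcal/mol; this step is one of the counted; it lies at the upper edge of that span. Turning to a further step of this class, the barrier in the conductor-like model of toluene is estimated as the one in the gas phase plus 2.0 kcal/mol, in most cases within 0.5 kcal/mol, the span's greatest distance from the median; the margin tells how well the one medium's barrier can stand in for the other's, nothing on the continuum model's accuracy. Taking this step as the case, 15.8 kcal/mol plus 2.0 kcal/mol is 17.8 kcal/mol; computed in the conductor-like model of toluene, the barrier is 18.2 kcal/mol; the gap, 0.4 kcal/mol, lies inside the margin; with nothing added the gap would be 2.4 kcal/mol.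

How often such an estimate holds was counted on some computed cases of the class; for further cases it may hold less often.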